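Right, I start with the drawing: `C[C@@H:8]([OH:9])[C@:7](N)(O)[C:6](N)(O)O>>C[CH:8]([C:6](N)(O)O)[C:7](N)(O)[OH:9]`. C8 carries a methyl group, a hydrogen and the hydroxyl oxygen O9. C7, its neighbour, carries an amino group and a hydroxyl group. C6 is bonded to C7 and carries an amino group and two hydroxyl groups. Now the right-hand side. C6 sits on C8 there, and O9 sits on C7. C8 keeps its methyl group and its hydrogen. C7 keeps its amino group and its hydroxyl group, and C6 keeps all three of its groups. So I write the list down: C6-C8 forms, C7-O9 forms, C6-C7 breaks, C8-O9 breaks. Two bonds form and two break. C6 and O9 trade places between C7 and C8. In the transition state the reacting atoms C6, C7, C8 and O9 form a ring of four atoms.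

I need my terms fixed now. Unless something else is named, an energy here is an electronic energy at B3LYP-D3(BJ)/def2-SVP in the gas phase, and a barrier is counted from the minimum at the reactant end of the path. Bond orders are Wiberg bond orders in the IAO basis.

I watch the two bonds that break, C6-C7 and C8-O9. 26% into the stretch of the path in which the bonds change, the electronic energy at B3LYP-D3(BJ)/def2-SVP in the gas phase stands at 70.3 kcal/mol above the minimum at the reactant end of the path; C6-C8 is 2.51 Å long (bond order 0.05), C7-O9 is 2.37 Å long (0.03), C6-C7 is 2.25 Å long (0.49), C8-O9 is 1.60 Å long (0.81).

Where does the transition state lie? The transition state lies at 47% of the stretch of the path in which the bonds change.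

How high does it stand? In the calculation I find a barrier in electronic energy above the minimum at the reactant end of the path at B3LYP-D3(BJ)/def2-SVP in the gas phase that comes to 93.8 kcal/mol. A second calculation has a barrier in electronic energy above the minimum at the reactant end of the path at ωB97M-V/def2-TZVP//B3LYP-D3(BJ)/def2-SVP in the gas phase that comes to 99.7 kcal/mol.

Now the four bonds at that saddle point. How far have the bond changes come there, judged over all four? Judged by how far the bond changes have come at the transition state, 48% on average (under 40% early, over 60% late), the transition state is central; the per cent of the stretch says where it lies on the way, which is another measure. Which of the two new bonds has come further? At the transition state, C6-C8 is further along than C7-O9. Which of the two breaking bonds has come further? C6-C7 is further along than C8-O9 at the transition state.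

Along the path the bonds change in one stage. Do the bonds change together or one after the other? Along the path C8-O9 changes before C7-O9, and along the path C7-O9 lags behind C6-C7. At what point is C6-C7 half changed, and C7-O9? C6-C7 is half changed at 29% of the stretch of the path in which the bonds change, and C7-O9 is half changed at 71% of that stretch.

I turn to the two new bonds, C6-C8 and C7-O9. 76% into the stretch of the path in which the bonds change, the electronic energy at B3LYP-D3(BJ)/def2-SVP in the gas phase stands at 52.5 kcal/mol above the minimum at the reactant end of the path; C6-C8 is 1.75 Å long (bond order 0.85), C7-O9 is 2.05 Å long (0.54), C6-C7 is 2.53 Å long (0.01), C8-O9 is 2.36 Å long (0.02). At 76% of that stretch the path is not yet at its end: the energy there lies 59.3 kcal/mol above the minimum at the product end of the path. The calculation gives a reaction energy of -6.8 kcal/mol in electronic energy between the minima at the two ends of the path at B3LYP-D3(BJ)/def2-SVP in the gas phase.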